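Notes to self on what "the barrier" means, using chloride plus propargyl bromide as the test case. The full step is `[Cl-:6].C#C[CH2:1][Br:3]>>C#C[CH2:1][Cl:6].[Br-:3]`. Start with the drawing. C1 is a methylene carbon carrying two hydrogens, the bromine Br3 and an ethynyl group, meaning the carbon next to C1 belongs to a terminal triple bond. The nucleophile `[Cl-:6]` is a bare anion. The negative charge starts on Cl6 and ends on Br3. Two bonds change: Cl6-C1 forms and C1-Br3 breaks.

The forecaster pictured a backside substitution at C1 with inversion. The forecaster reasoned that the neighbouring triple bond would act like an allylic or benzylic neighbour and should bring the barrier below that of a plain primary alkyl bromide. It reasoned that the approach to C1 should be open, that bromide should leave readily and that chloride should be a decent nucleophile in a polar aprotic medium. The forecaster thought that the continuum would remove any ion-dipole well from the reference. For the reaction energy, the forecaster expected the stronger carbon-chlorine bond to pay, and it expected part of that to be given back on trading the smaller anion for bromide.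

Convention before any number: energies are given in electronic energy at ωB97M-V/def2-TZVP//B3LYP-D3(BJ)/ma-def2-SVP (with p functions on hydrogen) in a conductor-like polarizable continuum model of acetonitrile, unless something else is named, and a barrier is counted from the separated molecules; the geometries were optimised in that medium too. For the climb the calculation gives a barrier of 16.6 kcal/mol in electronic energy above the separated molecules at ωB97M-V/def2-TZVP//B3LYP-D3(BJ)/ma-def2-SVP (with p functions on hydrogen) in a conductor-like polarizable continuum model of acetonitrile. On the barrier: the blind forecast of 13.0 kcal/mol for the barrier in electronic energy above the separated molecules at ωB97M-V/def2-TZVP//B3LYP-D3(BJ)/ma-def2-SVP (with p functions on hydrogen) in a conductor-like polarizable continuum model of acetonitrile came out 3.6 kcal/mol too low. For the two sides the calculation gives a reaction energy in electronic energy between the separate, relaxed molecules of the two sides at ωB97M-V/def2-TZVP//B3LYP-D3(BJ)/ma-def2-SVP (with p functions on hydrogen) in a conductor-like polarizable continuum model of acetonitrile that comes to -5.8 kcal/mol. On the reaction energy: the blind forecast of -5.0 kcal/mol for the reaction energy in electronic energy between the separate, relaxed molecules of the two sides at ωB97M-V/def2-TZVP//B3LYP-D3(BJ)/ma-def2-SVP (with p functions on hydrogen) in a conductor-like polarizable continuum model of acetonitrile came out 0.8 kcal/mol too high, which counts as a hit.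

Now the same saddle point in other kinds of energy, one after another. Zero-point energy comes next: going from electronic energy to electronic energy with zero-point energy at B3LYP-D3(BJ)/ma-def2-SVP (with p functions on hydrogen) in a conductor-like polarizable continuum model of acetonitrile moves the barrier, counted from the separated molecules, by 0.6 kcal/mol, which counts as about the same. Then the thermal terms: going from electronic energy to enthalpy at B3LYP-D3(BJ)/ma-def2-SVP (with p functions on hydrogen) in a conductor-like polarizable continuum model of acetonitrile moves the barrier, counted from the separated molecules, by 0.8 kcal/mol, which counts as about the same. With the entropy term included, the calculation gives a barrier of 22.7 kcal/mol in free energy (harmonic, 1 atm) above the separated molecules at ωB97M-V/def2-TZVP//B3LYP-D3(BJ)/ma-def2-SVP (with p functions on hydrogen) in a conductor-like polarizable continuum model of acetonitrile. As a step, going from electronic energy to free energy (harmonic, 1 atm) at B3LYP-D3(BJ)/ma-def2-SVP (with p functions on hydrogen) in a conductor-like polarizable continuum model of acetonitrile raises the barrier, counted from the separated molecules, by 6.1 kcal/mol. Changing the treatment of the low modes, the calculation gives a barrier of 22.8 kcal/mol in free energy (low modes after Grimme, 1 atm) above the separated molecules at ωB97M-V/def2-TZVP//B3LYP-D3(BJ)/ma-def2-SVP (with p functions on hydrogen) in a conductor-like polarizable continuum model of acetonitrile.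

Last item is the standard state. The standard state is the reference concentration assigned to every species when its free energy is evaluated, which for dissolved species is conventionally a molar concentration and for an ideal gas a fixed pressure. With the harmonic modes and the molar reference the calculation gives a barrier of 20.8 kcal/mol in free energy (harmonic, 1 M) above the separated molecules at ωB97M-V/def2-TZVP//B3LYP-D3(BJ)/ma-def2-SVP (with p functions on hydrogen) in a conductor-like polarizable continuum model of acetonitrile. With both changes made the calculation gives a barrier of 20.9 kcal/mol in free energy (low modes after Grimme, 1 M) above the separated molecules at ωB97M-V/def2-TZVP//B3LYP-D3(BJ)/ma-def2-SVP (with p functions on hydrogen) in a conductor-like polarizable continuum model of acetonitrile.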